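`C=C(C)/[C:6](N)=[CH:10]/[NH2:1]>>C=C(C)[CH:6](N)[C-:10]=[NH2+:1]` is the first reaction, and `C[C:7](C/[N:4]=[C:11](/C)N)=[O:5]>>C[C@@:7]12C[N:4]1[C@:11](C)(N)[O:5]2` is the second reaction. Which of the two has the higher barrier in electronic energy, the hydrogen shift from carbon to neighbouring carbon in the open-chain diamine or the closure of a four-atom ring between a ketone and an amidine, and what lies between them in free energy?

I start with the first reaction. The reactant is `C=C(C)/[C:6](N)=[CH:10]/[NH2:1]`. I read it from the left. A terminal methylene carbon is doubly bonded to a carbon that carries a methyl group. That carbon is joined by a single bond to C6. C6 carries an amino group and is doubly bonded to C10. C10 carries H10 and the other amino group, whose nitrogen is N1. So I have a chain with two carbon-carbon double bonds next to each other, and an amino group on each carbon of one of them.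

Now the change. C10-H10 breaks. C6-H10 forms. The hydrogen steps over to the neighbouring carbon. C6-C10 drops to a single bond. N1-C10 rises to a double bond. The product is `C=C(C)[CH:6](N)[C-:10]=[NH2+:1]`. C6 now has four single bonds: to the propenyl carbon, to its amino group, to the former H10 and to C10. C10 has given up its hydrogen and is drawn with a negative formal charge. N1 keeps both of its hydrogens and is drawn with a positive formal charge. The left double bond and the methyl group are untouched. At the saddle point H10, C10 and C6 form a ring of three atoms, and N1 stands outside it.

On to the second reaction. The reactant is `C[C:7](C/[N:4]=[C:11](/C)N)=[O:5]`. C7 is a ketone carbon. It carries a methyl group, the oxygen O5 by a double bond, and a methylene group. The methylene group leads to N4. N4 is doubly bonded to C11, and C11 carries a methyl group and an amino group. I call that end an amidine. Ketone and amidine are one methylene apart.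

C7-N4 forms. C11-O5 forms. C7-O5 drops to a single bond. C11-N4 drops to a single bond. Two bonds form and none breaks. At the saddle point the reacting atoms C7, N4, C11 and O5 form a ring of four atoms. The product is `C[C@@:7]12C[N:4]1[C@:11](C)(N)[O:5]2`. It holds a ring of three atoms and a ring of four atoms, and the two share one bond. The methylene carbon, C7 and N4 make up one of them; C7, N4, C11 and O5 make up the other. N4 now has three single bonds and bears no hydrogen. C7 and C11 each have four single bonds and are drawn as stereocentres. No formal charge is drawn anywhere.

Alike first. Each molecule has five carbons and two nitrogens. Each has an amino group on a labelled carbon. Each has four named atoms. In each, a double bond between named atoms ends as a single bond. Now the contrasts. The second molecule has an oxygen, the first has none. The first product stays an open chain and is drawn with two formal charges. The second product is bicyclic and drawn uncharged. In the hydrogen shift one bond forms and one breaks. In the ring closure two bonds form. The ring at the saddle point has three atoms in the hydrogen shift and four in the ring closure.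

I read the two lists of changing bonds side by side: in the first reaction a hydrogen is among the atoms whose bonds form or break, in the second reaction none is; both start from one molecule and end as one.

Each barrier is counted from the minimum at the reactant end of the path; all stand at ωB97M-V/def2-TZVP on geometries from B3LYP-D3(BJ)/def2-SVP in the gas phase. Temperature 298.15 K; zero-point and thermal terms from a frequency calculation at B3LYP-D3(BJ)/def2-SVP. For the first reaction, in kcal/mol: 57.5 in electronic energy, 54.2 with zero-point energy, 54.1 as an enthalpy, 54.4 as a free energy (harmonic, 1 atm), 54.4 as a free energy (low modes after Grimme, 1 M). From electronic energy to free energy, the second reaction's barrier in kcal/mol reads 54.3 (electronic energy), 53.3 (zero-point energy added), 52.7 (enthalpy), 54.6 (free energy, harmonic, 1 atm), 54.3 (free energy, low modes after Grimme, 1 M). Moving the standard state from 1 atm to 1 M leaves both free-energy barriers as they are: in each reaction one species goes in and one saddle point comes out. The low modes' treatment after Grimme moves the first reaction's barrier by about 0.0 and the second's by about -0.4 kcal/mol in the last step, apart from the standard state.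

One reaction moves a hydrogen, the other joins carbon to nitrogen and carbon to oxygen: zero-point energy shifts the first reaction's barrier by -3.3 and the second reaction's by -1.0 kcal/mol; 2.3 kcal/mol lies between the two steps, and the lower one is the first reaction's. Counting bonds to hydrogen off the drawings, I get ten in each reactant: above 2,500 cm-1 the first reaction has ten modes in the reactant and nine at the saddle point, the second ten and ten; in both the first count equals the number of bonds to hydrogen atoms. C10-H10 is the bond that breaks in the hydrogen shift, and the modes above 2,500 cm-1 move the first reaction's barrier by -4.5 and the second's by +0.5 kcal/mol: the first reaction's part is the lower by 5.0 kcal/mol; all other modes together move the first's by +1.2 and the second's by -1.5 kcal/mol. Now to pairs built like mine: as in 79 of 100 pairs of this kind, the reaction with a hydrogen among the atoms whose bonds form or break has the lower zero-point step. The modes above 2,500 cm-1 are the stretches of the bonds to hydrogen; in the first reaction the hydrogen whose bond breaks has no such stretch at the saddle point, and that stretch's zero-point energy comes off the barrier. Next I place the hydrogen shift from carbon to carbon among reactions of its own kind: the first reaction's zero-point step, -3.3 kcal/mol, lies between the first and the last tenth of the 830 reactions from one molecule, where a hydrogen goes from carbon to carbon: median -3.7, first and last tenth -5.2 and -2.7 kcal/mol. The four-atom ring closure has a family too: -1.0 kcal/mol is the second reaction's zero-point step; the 2,894 reactions from one molecule with no hydrogen among the atoms whose bonds form or break, whose changing bonds close a ring of four, have a median of -1.9, with the first tenth at -3.3 and the last at -0.8 kcal/mol: it lies between the two tenths. Back to my opening question on the hydrogen shift and the ring closure: the first reaction's barrier is the higher by 3.2 kcal/mol in electronic energy; in free energy (low modes after Grimme, 1 M) no more than 1.0 kcal/mol lies between the two.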